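`C=[CH:3][C:9](C)(N[CH:2]=[O:8])[OH:5]`

The bonds to be made and broken run between the named atoms C2, C3, C9, O5, O8 and H5 of `C=[CH:3][C:9](C)(N[CH:2]=[O:8])[OH:5]>>C=[CH:3][CH:2](N[C:9](C)=[O:5])[OH:8]`. The bonds that change in this step: a carbon-carbon bond forms, a hydrogen-oxygen bond forms, a carbon-carbon bond breaks, a hydrogen-oxygen bond breaks, a carbon-oxygen single bond becomes a double bond and a carbon-oxygen double bond becomes a single bond; the members of its class, steps that start from one molecule, drawn from two public data sets and recomputed here, share this pattern. For the class it counts which bonds change and which of them share an atom, nothing else in the molecule; no member has more than 10 non-hydrogen atoms. The reactant is an open-chain molecule whose centre is C9, a carbon with four non-hydrogen neighbours: a methyl group, the hydroxyl oxygen O5, the nitrogen and C3, the inner carbon of a vinyl group. The nitrogen carries one hydrogen and a formyl group, whose carbon C2 holds one hydrogen and a double bond to O8. H5 is bonded to O5. C3 exchanges partners between the two carbons linked by the nitrogen: C9-C3 breaks and C2-C3 forms. H5 exchanges oxygens: O5-H5 breaks and O8-H5 forms. C9-O5 rises to a double bond and C2-O8 drops to a single bond. At the saddle point the reacting atoms form a ring of six atoms. New in the product are a carbonyl group at C9, which now bears the methyl group, the nitrogen and O5, and a hydroxyl group at C2, which now bears the vinyl group through C3. Gas phase, electronic energies, barriers from the minimum at the reactant end of the path; the geometries come from B3LYP-D3(BJ)/def2-SVP. -0.6 kcal/mol: by so much this step's barrier moves from B3LYP/def2-SVP, 72.3 kcal/mol, to B3LYP-D3(BJ)/def2-SVP, 71.7 kcal/mol. In its class, 178 steps computed alike, the same change comes to -0.9 kcal/mol in the median and to between -1.9 kcal/mol and 0.0 kcal/mol in eight of ten: this step lies inside that span. A median move of -0.9 kcal/mol is less than the scatter around it: the allowance counts for more than the median; for a next step computed alike expect the barrier at B3LYP-D3(BJ)/def2-SVP within 1.0 kcal/mol of its barrier at B3LYP/def2-SVP plus the class's median: in the class itself that held for eight of ten or more of the steps. 0.6 kcal/mol is this step's miss with nothing added, 0.3 kcal/mol its miss with the median added (72.3 kcal/mol gives 71.4 kcal/mol, against 71.7 kcal/mol at B3LYP-D3(BJ)/def2-SVP); the second is within the allowance. This step is one of the 178 steps counted.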